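`C[OH:2].C[N:7]=[O:5]`

Notes to self on the four-atom ring: at the saddle point the reacting atoms O2, H2, O5 and N7 close a ring of four. Everything that changes in this step happens inside that ring, and the two methyl groups just ride along.

The step is `C[OH:2].C[N:7]=[O:5]>>C[N:7]([OH:5])[O:2]C`. Reading the structures: `C[OH:2]` carries H2 on O2, and `C[N:7]=[O:5]` has N7 joined to O5 by a double bond. In the product `C[O:2][N:7](C)[OH:5]`, N7 holds both oxygens. So the bookkeeping goes like this. O2-N7 forms. H2-O5 forms. O2-H2 breaks. N7-O5 drops to a single bond. Two bonds form and one breaks, all in the same step, and the hydrogen passes from one oxygen to the other across the ring.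

The saddle point and the minima on both sides were optimised at B3LYP-D3(BJ)/def2-SVP, gas phase. Every other level below is a single point on those structures, nothing re-optimised. Worth remembering when I quote any of these numbers later.

Questions I want answered. How high is the barrier at the geometry's own level? What does the dispersion term do to it? What do the other two levels give on the same structures?

Convention before any number: energies are given in electronic energy at B3LYP-D3(BJ)/def2-SVP in the gas phase, unless something else is named, and a barrier is counted from the separated molecules.

For the geometry's own level, the calculation finds a barrier of 38.3 kcal/mol in electronic energy above the separated molecules at B3LYP-D3(BJ)/def2-SVP in the gas phase. Next, the dispersion term is switched off, and on the same geometries this leaves a barrier of 40.9 kcal/mol in electronic energy above the separated molecules at B3LYP/def2-SVP//B3LYP-D3(BJ)/def2-SVP in the gas phase. On the term itself: at B3LYP-D3(BJ)/def2-SVP, in electronic energy, the D3(BJ) dispersion term lowers the barrier, counted from the separated molecules, by 2.7 kcal/mol.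

Now the two levels with the other basis set. The one to take up now has a barrier of 45.8 kcal/mol in electronic energy above the separated molecules at M06-2X/def2-TZVP//B3LYP-D3(BJ)/def2-SVP in the gas phase. Against the home level, in electronic energy in the gas phase, the change from B3LYP-D3(BJ)/def2-SVP to M06-2X/def2-TZVP//B3LYP-D3(BJ)/def2-SVP raises the barrier, counted from the separated molecules, by 7.6 kcal/mol.

The remaining level yields a barrier of 44.6 kcal/mol in electronic energy above the separated molecules at ωB97M-V/def2-TZVP//B3LYP-D3(BJ)/def2-SVP in the gas phase. As for its shift, in electronic energy in the gas phase, the change from B3LYP-D3(BJ)/def2-SVP to ωB97M-V/def2-TZVP//B3LYP-D3(BJ)/def2-SVP raises the barrier, counted from the separated molecules, by 6.3 kcal/mol.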